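The bonds at stake in `C=C/[CH:3]=[N+:7](\C)[CH2-:8].COC[CH:4]=[CH2:5]>>C=C[C@@H:3]1[N:7](C)[CH2:8][C@H:4](COC)[CH2:5]1` are C3-C5 and C8-C4, and both form in the same step. C3-N7 drops to a single bond, and C5-C4 drops to a single bond.

This reaction is one of a series of four, and the place that varies is a single group on the alkene. The dipole, `C=C/[CH:3]=[N+:7](\C)[CH2-:8]`, is the same molecule in every member: C3 carries a vinyl group, N7 carries a methyl group, and C8 is a methylene end. The alkene, `COC[CH:4]=[CH2:5]`, offers C5 as its terminal methylene and C4 as the carbon that bears the group. Joining C3 to C5 and C8 to C4 closes a ring of five atoms, running N7, C3, C5, C4, C8 and back to N7, as drawn in `C=C[C@H:3]1[CH2:5][C@@H:4](COC)[CH2:8][N:7]1C`. In that ring C4 has C5 on one side and C8 on the other. The varied group therefore stands directly on a reacting atom. In all four members the reacting atoms form a ring of five atoms at the transition state.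

What changes from member to member is the group on C4 alone. The methoxymethyl member has been drawn above; the methoxy member brings `[CH2:5]=[CH:4]OC`, the methylseleno member brings `[CH2:5]=[CH:4][Se]C`, and the cyanomethyl member brings `[CH2:5]=[CH:4]CC#N`. As drawn, the four fall into two pairs. In the methoxy and methylseleno members a heteroatom is bonded directly to C4: oxygen in the one, selenium in the other, each carrying a methyl group. In the methoxymethyl and cyanomethyl members a methylene carbon is bonded to C4, and the methoxy group or the cyano group is attached to that methylene.

How high does the saddle point lie in each member? Do the two pairs of the drawing stay apart in the barriers, or do they mix? An energy scale comes in at this point. The setting, unless another is named: electronic energy, ωB97M-V/def2-TZVP//B3LYP-D3(BJ)/def2-SVP, the gas phase, with a barrier measured from the separated molecules. In rising order of the barrier in electronic energy above the separated molecules at ωB97M-V/def2-TZVP//B3LYP-D3(BJ)/def2-SVP in the gas phase: the methylseleno member, -2.3 kcal/mol, and the cyanomethyl member, -2.0 kcal/mol, about the same; the methoxymethyl member, -0.4 kcal/mol; the methoxy member, 3.9 kcal/mol. The spread across the series comes to a range of 6.2 kcal/mol between the lowest and the highest value of the barrier in electronic energy above the separated molecules at ωB97M-V/def2-TZVP//B3LYP-D3(BJ)/def2-SVP in the gas phase in the series.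

What happens in the bonds at that saddle point is the next matter, and with it the charges on the atoms. The charges are IAO charges and the bond orders are of Wiberg's kind, in the IAO basis, at B3LYP-D3(BJ)/def2-SVP. How advanced is the saddle point on the path from reactants to product? The transition state is early in all four members. How much has each new bond changed at that point, and do the two keep pace? C3-C5 has made 22% of its change in bond order at the transition state of the methoxymethyl member, and C8-C4 has made 26% of its change in bond order. C8-C4 and C3-C5 are about equally far along at the transition state of the methoxymethyl member. With oxygen on C4, C3-C5 has made 26% of its change in bond order at the transition state of the methoxy member, and C8-C4 has made 31% of its change in bond order. With selenium on C4, C3-C5 has made 21% of its change in bond order at the transition state of the methylseleno member, and C8-C4 has made 23% of its change in bond order. At the transition state of the methylseleno member, C8-C4 and C3-C5 are about equally far along. With the cyanomethyl group on C4, C3-C5 has made 23% of its change in bond order at the transition state of the cyanomethyl member, and C8-C4 has made 28% of its change in bond order.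

What distance still separates the two carbons of the bond between dipole and terminal methylene? The optimised structures have a C3-C5 distance of 2.47 Å at the transition state of the methoxymethyl member and a C3-C5 distance of 2.43 Å at the transition state of the methoxy member. The remaining two members show a C3-C5 distance of 2.42 Å at the transition state of the methylseleno member and a C3-C5 distance of 2.46 Å at the transition state of the cyanomethyl member.

How much energy lies between the two sides of the reaction in each member? In rising order of the reaction energy in electronic energy between the separate, relaxed molecules of the two sides at ωB97M-V/def2-TZVP//B3LYP-D3(BJ)/def2-SVP in the gas phase: the cyanomethyl member, -71.9 kcal/mol, and the methoxymethyl member, -71.6 kcal/mol, about the same; the methylseleno member, -69.5 kcal/mol; the methoxy member, -65.8 kcal/mol.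

The charges on the reacting atoms remain. On the dipole side, the methylene end C8 carries a charge of -0.27 e on C8 at the transition state of the methoxymethyl member and a charge of -0.28 e on C8 at the transition state of the methoxy member. For the other two members the same atom carries a charge of -0.26 e on C8 at the transition state of the methylseleno member and a charge of -0.26 e on C8 at the transition state of the cyanomethyl member. On the alkene side, the terminal methylene comes next. In rising order of the charge on C5 at the transition state: the methoxy member, -0.37 e; the cyanomethyl member, -0.32 e, and the methoxymethyl member, -0.32 e, and the methylseleno member, -0.31 e, about the same. The carbon that bears the varied group is the atom where the members differ as drawn. In rising order of the charge on C4 at the transition state: the methylseleno member, -0.30 e; the methoxymethyl member, -0.17 e, and the cyanomethyl member, -0.16 e, about the same; the methoxy member, 0.04 e. Does the charge on C4 at the transition state go along with the barrier here? Among the four members, in every pair that differs in both, the lower barrier in electronic energy above the separated molecules at ωB97M-V/def2-TZVP//B3LYP-D3(BJ)/def2-SVP in the gas phase goes with the more negative charge on C4 at the transition state; in one further pair the barrier differs though that charge does not.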